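`[CH2:6]=[N+:1]=[N-:9].C[C:3]#[C:8]c1ccccc1Cl`

Five atoms make up the ring in which the bonds change at the saddle point: C6, N1, N9, C3 and C8, in the step `[CH2:6]=[N+:1]=[N-:9].C[C:3]#[C:8]c1ccccc1Cl>>C[C:3]1=[C:8](c2ccccc2Cl)[CH2:6][N:1]=[N:9]1`. Reading the drawing: C6 is the methylene end of the diazo partner and N9 is its terminal nitrogen. On the alkyne, C3 carries the methyl group and C8 carries the chlorophenyl group, with the chlorine on the ring carbon next to the point of attachment. Two bonds form, C6-C8 and N9-C3. C6-N1 drops to a single bond. C8-C3 is drawn triple in the alkyne and double in the product. The product has a five-membered ring.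

The step drawn here, read from left to right, is a 1,3-dipolar cycloaddition of a diazo compound to an alkyne.

Note to self: the structures give the bonds and leave the energies open. How high is the saddle point at the level of its own geometry? What do other levels give for the same structures? How far does each one lie from that value? And what of the reaction energy?

The saddle point and the minima on both sides were optimised at B3LYP-D3(BJ)/def2-SVP; the other levels are single points on those structures. Unless the sentence names something else, read every energy as electronic energy at B3LYP-D3(BJ)/def2-SVP in the gas phase and every barrier as measured from the separated molecules. The geometry's own level gives a 14.2 kcal/mol barrier at B3LYP-D3(BJ)/def2-SVP in the gas phase, in electronic energy, above the separated molecules. With the basis set kept, the next entry is a 13.5 kcal/mol barrier at PBE0-D3(BJ)/def2-SVP//B3LYP-D3(BJ)/def2-SVP in the gas phase, in electronic energy, above the separated molecules. Another basis set now, one functional after the other, and the first of them comes to a 19.5 kcal/mol barrier at M06-2X/def2-TZVP//B3LYP-D3(BJ)/def2-SVP in the gas phase, in electronic energy, above the separated molecules. The second entry on that basis set is a 17.6 kcal/mol barrier at ωB97M-V/def2-TZVP//B3LYP-D3(BJ)/def2-SVP in the gas phase, in electronic energy, above the separated molecules. The third is a 20.1 kcal/mol barrier at ωB97X-D/def2-TZVP//B3LYP-D3(BJ)/def2-SVP in the gas phase, in electronic energy, above the separated molecules. One last entry swaps only the basis set and stands at an 18.1 kcal/mol barrier at ωB97X-D/6-311+G(d,p)//B3LYP-D3(BJ)/def2-SVP in the gas phase, in electronic energy, above the separated molecules.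

Now the reaction energies, in the same order. The geometry's own level has a -52.7 kcal/mol reaction energy at B3LYP-D3(BJ)/def2-SVP in the gas phase, in electronic energy, between the separate, relaxed molecules of the two sides. Next comes a -61.4 kcal/mol reaction energy at PBE0-D3(BJ)/def2-SVP//B3LYP-D3(BJ)/def2-SVP in the gas phase, in electronic energy, between the separate, relaxed molecules of the two sides. The following entry is a -50.2 kcal/mol reaction energy at M06-2X/def2-TZVP//B3LYP-D3(BJ)/def2-SVP in the gas phase, in electronic energy, between the separate, relaxed molecules of the two sides. Then the calculation has a -55.5 kcal/mol reaction energy at ωB97M-V/def2-TZVP//B3LYP-D3(BJ)/def2-SVP in the gas phase, in electronic energy, between the separate, relaxed molecules of the two sides. After that stands a -54.0 kcal/mol reaction energy at ωB97X-D/def2-TZVP//B3LYP-D3(BJ)/def2-SVP in the gas phase, in electronic energy, between the separate, relaxed molecules of the two sides. The closing entry is a -56.3 kcal/mol reaction energy at ωB97X-D/6-311+G(d,p)//B3LYP-D3(BJ)/def2-SVP in the gas phase, in electronic energy, between the separate, relaxed molecules of the two sides.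

Back to the barrier, for the shifts, level by level and in the same order again.

With B3LYP-D3(BJ)/def2-SVP as the reference, PBE0-D3(BJ)/def2-SVP//B3LYP-D3(BJ)/def2-SVP moves the barrier, counted from the separated molecules, by no more than 0.7 kcal/mol, in electronic energy in the gas phase: the two values count as about the same.

On the other basis set, with B3LYP-D3(BJ)/def2-SVP as the reference, M06-2X/def2-TZVP//B3LYP-D3(BJ)/def2-SVP gives a barrier, counted from the separated molecules, that is 5.3 kcal/mol higher, in electronic energy in the gas phase.

For the next name, with B3LYP-D3(BJ)/def2-SVP as the reference, ωB97M-V/def2-TZVP//B3LYP-D3(BJ)/def2-SVP gives a barrier, counted from the separated molecules, that is 3.4 kcal/mol higher, in electronic energy in the gas phase.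

The third entry on that basis set: with B3LYP-D3(BJ)/def2-SVP as the reference, ωB97X-D/def2-TZVP//B3LYP-D3(BJ)/def2-SVP gives a barrier, counted from the separated molecules, that is 5.9 kcal/mol higher, in electronic energy in the gas phase.

And for the last entry, with B3LYP-D3(BJ)/def2-SVP as the reference, ωB97X-D/6-311+G(d,p)//B3LYP-D3(BJ)/def2-SVP gives a barrier, counted from the separated molecules, that is 3.9 kcal/mol higher, in electronic energy in the gas phase.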